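`[CH2:9]=[CH2:7].[H]/N=N\[C:6](=O)[CH2:4]C`

Look at the two drawings before anything else. In both reactions the small partner is ethylene, `[CH2:9]=[CH2:7]`, with carbons C7 and C9. The other partner is an acyl compound in which the carbonyl carbon C6 carries an ethyl group through C4 and, on its other side, a nitrogen. What differs? In `[H]/N=N\[C:6](=O)[CH2:4]C` that nitrogen is doubly bonded to a second nitrogen that bears a hydrogen, the diazenyl (cis) group. In `C=N[C:6](=O)[CH2:4]C` it is doubly bonded to a methylene carbon, the methylideneamino group. The varied group sits directly on C6, an atom that gives up one bond and receives another.

Which bonds change? C7-C6 forms, C9-C4 forms, and C4-C6 breaks. C7-C9 drops to a single bond. You can read it from `[CH2:9]=[CH2:7].[H]/N=N\[C:6](=O)[CH2:4]C>>[H]/N=N\[C:6](=O)[CH2:7][CH2:9][CH2:4]C`: ethylene is set between the carbonyl carbon and the ethyl group, and the four reacting atoms make a ring of four at the transition state.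

What would you say with the structures alone? The forecaster reasoned that the group could act only through the electronic character of C6. It thought the nitrogen-nitrogen double bond the stronger acceptor, so that C6 would be left more electrophilic in the diazenyl member. The forecaster expected the attack of C7 on C6 to be easier there, and it expected the diazenyl member to have the lower barrier. It reasoned that the effect works through a single nitrogen and mainly on one forming bond, so the gap should be small.

A word on conventions: unless something else is named, an energy here is an electronic energy at B3LYP-D3/TZVP in the gas phase, and a barrier is counted from the separate reactants, each as the data set optimised it on its own. The energies are the RGD1 data set's own, at B3LYP-D3/TZVP; the set assigned each saddle point to its reaction with a trained classifier and reports no path followed from any of them at a DFT level; bond orders and charges are ours, at B3LYP-D3(BJ)/def2-SVP on the data set's geometries. On which member comes out beneath the other, the blind forecast that the diazenyl (cis) member would have the lower barrier holds: the barrier in electronic energy at B3LYP-D3/TZVP in the gas phase (above the separate reactants, each as the data set optimised it on its own) for the diazenyl (cis) member, 66.1 kcal/mol, is lower than that for the methylideneamino member, 74.8 kcal/mol. As to the size of the difference, the blind forecast of 2.0 kcal/mol for the gap by which the diazenyl (cis) member would lie below the other, both barriers taken in electronic energy at B3LYP-D3/TZVP in the gas phase (above the separate reactants, each as the data set optimised it on its own), came out 6.7 kcal/mol too small. Stated from one member to the other, the barrier in electronic energy at B3LYP-D3/TZVP in the gas phase (above the separate reactants, each as the data set optimised it on its own) of the methylideneamino member lies 8.7 kcal/mol above that of the diazenyl (cis) member.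

Now set the two saddle points side by side, and note that bond orders are Wiberg bond orders in the IAO basis and charges are IAO charges, at B3LYP-D3(BJ)/def2-SVP on the data set's geometries. The group stands on C6. The bond to ask about next is C7-C6. In the one case, at the transition state of the diazenyl (cis) member, C7-C6 is further along than C9-C4, and at the transition state of the diazenyl (cis) member, C7-C6 is further along than C4-C6. In the other case, C7-C6 is further along than C9-C4 at the transition state of the methylideneamino member, and at the transition state of the methylideneamino member, C7-C6 is further along than C4-C6. For that second member there is one further fact: at the transition state of the methylideneamino member, C9-C4 is less advanced than C4-C6.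

How evenly do the bonds change? The calculation finds a synchronicity of 0.72 at the transition state of the diazenyl (cis) member and a synchronicity of 0.77 at the transition state of the methylideneamino member. Where does each saddle point lie between its two sides? Here the transition state is central in both members. What about the atom that bears the group? On C6, the charge on C6 at the transition state of the methylideneamino member, 0.41 e, is more positive than that at the transition state of the diazenyl (cis) member, 0.36 e. For the rest, the two members are about the same in the mean share of their change in bond order that the three forming and breaking bonds have made, the charge on C4, the charge on C9 and the charge on C7, all at the transition state. And the energy of the whole step? There, the reaction energy in electronic energy at B3LYP-D3/TZVP in the gas phase (between the molecules of the two sides, each as the data set optimised it on its own) for the diazenyl (cis) member, -23.3 kcal/mol, and that for the methylideneamino member, -23.5 kcal/mol, are about the same.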